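The bonds to be made and broken are read from `C[C@H:1]1[CH:2]=[C:8](c2ccc(Br)cc2)[CH2:9][S:3]1(=O)=O>>C/[CH:1]=[CH:2]\[C:8](c1ccc(Br)cc1)=[CH2:9].O=[S:3]=O`: C1-S3 and C9-S3 break, and no two atoms that stand apart in the reactant are joined. As drawn, from left to right, this step is a cheletropic loss of sulfur dioxide from a 3-sulfolene to a diene. The reactant is a five-membered ring of C1, C2, C8, C9 and S3, with sulfur as its one heteroatom. S3 bears two oxygens, each drawn with a double bond, and is bonded to C1 and C9 within the ring. C1 is a stereocentre carrying a methyl group and one hydrogen, and it is bonded to S3 and C2. C2 carries one hydrogen and is joined to C8 by the ring's double bond. C8 carries the para-bromophenyl group and no hydrogen. C9 is a methylene carbon lying between C8 and S3. The two carbons attached to sulfur therefore differ as drawn: C1 bears the methyl group, and C9 bears two hydrogens. Within the four-carbon chain, C1-C2 rises to a double bond, C8-C9 rises to a double bond, and C2-C8 drops to a single bond. No hydrogen changes its carbon. The ring is gone from the open-chain diene, in which C1 is no longer a stereocentre and its methyl group stands cis to C8 across C1-C2. C9 is now a methylene end, and the para-bromophenyl group remains on C8. S3 leaves with both of its oxygens as sulfur dioxide. On geometries from B3LYP-D3(BJ)/def2-SVP throughout: electronic energies in the gas phase, with barriers from the reactant at its lowest located minimum. Between B3LYP-D3(BJ)/def2-SVP and ωB97M-V/def2-TZVP this step's barrier moves by +14.0 kcal/mol: from 24.1 kcal/mol to 38.1 kcal/mol. Among the 477 steps of its class computed alike the median move is +14.2 kcal/mol; between +13.2 kcal/mol and +15.4 kcal/mol lie eight of ten: this step lies inside that span. In eight of ten or more of these steps the class's median, added to the barrier at B3LYP-D3(BJ)/def2-SVP, gave the barrier at ωB97M-V/def2-TZVP to within 1.2 kcal/mol: on a next step of the class computed alike allow for that much. Tried on this step: 38.3 kcal/mol expected, 38.1 kcal/mol found at ωB97M-V/def2-TZVP: off by 0.2 kcal/mol, inside the allowance.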